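`[CH2:2]=[S+:5][O-:8].C/[CH:3]=[CH:6]\c1cccc(C#N)c1`

C2-C3 and O8-C6 are the two bonds to be made in `[CH2:2]=[S+:5][O-:8].C/[CH:3]=[CH:6]\c1cccc(C#N)c1>>C[C@H:3]1[CH2:2][S:5][O:8][C@H:6]1c1cccc(C#N)c1`. The step drawn here, read from left to right, is a 1,3-dipolar cycloaddition of a sulfine (a thiocarbonyl oxide) to an alkene. The left side holds two molecules. In the sulfine `[CH2:2]=[S+:5][O-:8]`, the methylene carbon C2 is doubly bonded to S5, which bears a formal positive charge, and S5 is singly bonded to O8, which bears a formal negative charge. The alkene `C/[CH:3]=[CH:6]\c1cccc(C#N)c1` has its double bond between C3 and C6. C3 carries a methyl group, and C6 carries an aromatic ring with a cyano group in the meta position; as drawn, these two substituents stand cis across the double bond. The right side holds one neutral molecule, `C[C@H:3]1[CH2:2][S:5][O:8][C@H:6]1c1cccc(C#N)c1`, with a saturated ring of five atoms. In it, C2-C3 joins the methylene end of the sulfine to the methyl-bearing alkene carbon, and O8-C6 joins the oxygen to the alkene carbon that bears the aromatic ring. No pair of atoms loses its connection: C2-S5 and C3-C6, each double on the left, drop to a single bond on the right. The formal charges on S5 and O8 are absent from the product as drawn, where C3 and C6 are stereocentres. Everything here is at B3LYP-D3(BJ)/def2-SVP in the gas phase, the geometries and harmonic frequencies too; each reaction energy is the difference between the separate, relaxed molecules of the two sides: what the product side has, less what the reactant side has; throughout this class two molecules become one. In electronic energy the reaction energy is -44.7 kcal/mol, with zero-point energy -39.9 kcal/mol: this step's correction comes to +4.8 kcal/mol. The correction is a change in zero-point energy, the energy that every vibration keeps even at absolute zero: one molecule made from two has more vibrations than the two had together. For the 22,029 computed steps of whatever class in which two molecules become one, the largest with 28 non-hydrogen atoms, the median of the corrections is +4.5 kcal/mol and four in five fall between +3.4 kcal/mol and +5.6 kcal/mol; for a similar step of a class not counted here: add 4.5 kcal/mol to its electronic reaction energy; margin 1.1 kcal/mol. That count is mostly of cycloadditions, though, and a whole class of any kind can lie outside its margin. Counting this class alone, 512 steps give a median correction of +4.7 kcal/mol, four in five between +4.3 kcal/mol and +5.1 kcal/mol; this step lies inside that range. With the class known, add 4.7 kcal/mol to a further step's electronic reaction energy to get the one with zero-point energy, with a margin of 0.4 kcal/mol, as far as that range reaches from the median; the margins told here describe the correction's spread, not the reaction energy's accuracy. On this step, by the count of molecules alone, -44.7 kcal/mol plus 4.5 kcal/mol gives -40.2 kcal/mol, 0.3 kcal/mol from the computed -39.9 kcal/mol: inside the count's margin of 1.1 kcal/mol. With the class's median instead, -44.7 kcal/mol plus 4.7 kcal/mol makes -40.0 kcal/mol, 0.1 kcal/mol away from the computed -39.9 kcal/mol, inside the class's margin of 0.4 kcal/mol; of the two the class's rule lands nearer. A basis as small as def2-SVP describes oxidised sulfur poorly. On the same geometries the more reliable ωB97M-V/def2-TZVP gives this step an electronic reaction energy of -36.4 kcal/mol.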